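Groups at the reacting atoms, read off the drawing: `C[N+:5](C)(C)[N-:3][C:2](=[O:9])[CH2:7]C1OCCO1>>C[N:5](C)C.C1COC([CH2:7][N:3]=[C:2]=[O:9])O1`.

The step drawn here, read from left to right, is a Curtius-type rearrangement of an N-acyl aminimide, the carbon group passing from the acyl carbon to nitrogen as the tertiary amine leaves.

The reactant is one neutral molecule with two formal charges: N5 is plus and carries three methyl groups, N3 is minus and stands between N5 and the acyl carbon C2. C2 holds O9 by a double bond and C7 by a single bond. C7 is a methylene carbon, and its other neighbour is the ring carbon of a five-membered ring with two oxygens, a cyclic acetal. That ring carbon bears both ring oxygens and one hydrogen. Bond changes: N3-N5 breaks, C7-C2 breaks, and C7-N3 forms. N5 leaves with its three methyl groups as trimethylamine. C2-N3 rises to a double bond. The other product is the isocyanate, in which C7 is joined to N3 and C2 has two neighbours, N3 and O9. Neither product carries a formal charge.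

A solvent model enters by single points alone, on the geometries optimised in the gas phase; the level is B3LYP-D3(BJ)/def2-SVP throughout, and the kind of energy is electronic; every barrier is taken from the reactant at its lowest located minimum. For this step a barrier of 35.6 kcal/mol in the gas phase stands beside one of 38.8 kcal/mol in a conductor-like polarizable continuum model of toluene, and the shift is +3.2 kcal/mol. Among the steps counted for the class, 33 in all, the barrier shifts by a median of +2.9 kcal/mol, in eight of ten steps by +2.3 kcal/mol to +3.2 kcal/mol; this step belongs to those counted and lies at the upper edge of that span. Where a further step of this class comes in, add 2.9 kcal/mol to the value in the gas phase, and the result estimates that step's barrier in the conductor-like model of toluene; the margin on that is 0.6 kcal/mol, the farthest that the span runs from its median; the margin is on the shift alone, not on how true the continuum model is. Carried out on this step, the rule gives 35.6 kcal/mol plus 2.9 kcal/mol, that is 38.5 kcal/mol; in the conductor-like model of toluene the calculation finds 38.8 kcal/mol, a distance of 0.3 kcal/mol, inside the margin; had nothing been added, 3.2 kcal/mol would lie between the two.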